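`[H]/[N:7]=[NH+:6]\[CH-:2]C.N[CH2:9]O`

Let us begin where the forecaster began, with the two structures on the board. The forecaster pictured a three-atom dipole in the charged molecule, with C2 and N7 as its two ends and N6 in the middle. The forecaster judged C9-H9 in the other molecule to be unusually hydridic, since an amino and a hydroxyl group on C9 should ease positive character at that carbon. It reasoned that one cyclic transition state would be enough, with C2 closing onto C9 as H9 moved over to N7.

What would such a step cost? The forecaster argued that insertion into a saturated bond should be expensive, because the hydrogen would have to travel across the ring as the carbon-carbon bond closed and the dipole would give up its delocalization. The two groups on C9 should lower that cost relative to a plain alkane, and the ylide tautomer should start high enough to lower it further. A figure for the barrier was expected to come out of that balance. The step should be strongly exothermic yet intrinsically demanding, and the forecaster concluded that the transition state would sit midway. The forecaster expected C9-H9 to be stretched and N7-H9 to be still long, at one common length.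

Now let us turn to the calculation and fix the names on the board: partner A is `[H]/[N:7]=[NH+:6]\[CH-:2]C`, which bears C2, N6 and N7, and partner B is `N[CH2:9]O`, which bears H9 and C9. Partner A has a methyl group on C2. Partner B has its amino and hydroxyl groups on C9, and H9 stands on that same carbon. Reading the drawn structures, C9-C2 forms and N7-H9 forms, while C9-H9 breaks. The reacting atoms C2, N6, N7, H9 and C9 make up a ring of five atoms at the transition state. The path runs in one stage.

We take the travelling hydrogen next. Partner B brings C9-H9 measuring 1.11 Å at the reactant end of the path, and the optimised structure then has C9-H9 measuring 1.44 Å at the transition state. The forecast of 1.35 Å for C9-H9 was 0.09 Å too short, which counts as a hit. On the nitrogen side we find N7-H9 measuring 1.27 Å. The forecast of 1.35 Å for N7-H9 was 0.08 Å too long, which counts as a hit. The remaining distance on the board is C9-C2 measuring 2.44 Å, and the goal is C9-C2 measuring 1.55 Å at the product end of the path.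

Distances alone leave us short of a measure, so let us agree on one. By bond order is meant the Wiberg bond order in the IAO basis, by charge the IAO charge, at B3LYP-D3(BJ)/def2-SVP. How far has each bond come? The structure carries a bond order of 0.31 for C9-C2 at the transition state, a bond order of 0.51 for N7-H9 and a bond order of 0.43 for C9-H9. The two remaining ring bonds carry a bond order of 1.37 for C2-N6 and a bond order of 1.11 for N6-N7. C9-C2 has made 33% of its change in bond order, and N7-H9 has made 57% of its change in bond order. C9-H9 has made 54% of its change in bond order. N7-H9 is further along than C9-C2 at the transition state. On average the three forming and breaking bonds stand at 48% of their change in bond order at the transition state. The blind forecast that the transition state would be central holds: this is a central transition state.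

Turning to the frontier orbitals, we compare the two possible pairings of the partners. The gap from the HOMO of partner B to the LUMO of partner A at B3LYP-D3(BJ)/def2-SVP, 6.6 eV, is larger than the gap from the HOMO of partner A to the LUMO of partner B at B3LYP-D3(BJ)/def2-SVP, 6.2 eV. Between the partners, partner A has given up 0.06 e of charge at the transition state, and partner B has taken up 0.06 e of charge at the transition state.

Now we can ask what all of this costs. Barriers are counted from the separated molecules; unless something else is named they are given in electronic energy, in the gas phase, at ωB97M-V/def2-TZVP//B3LYP-D3(BJ)/def2-SVP. Bending each molecule into its saddle-point shape has a price. The electronic distortion energy of partner A at B3LYP-D3(BJ)/def2-SVP in the gas phase, 33.8 kcal/mol, and that of partner B, 34.5 kcal/mol, are about the same. Against that stands an electronic interaction energy of -34.8 kcal/mol between the two distorted partners at the transition state at B3LYP-D3(BJ)/def2-SVP in the gas phase. That leaves the height of the climb itself. Keeping the structures of the saddle point and of the minima on both sides as B3LYP-D3(BJ)/def2-SVP gave them, the barrier in electronic energy above the separated molecules in the gas phase is 33.6 kcal/mol at B3LYP-D3(BJ)/def2-SVP, 38.1 kcal/mol at M06-2X/def2-TZVP and 37.2 kcal/mol at ωB97M-V/def2-TZVP. The blind forecast of 32.0 kcal/mol for the barrier in electronic energy above the separated molecules at ωB97M-V/def2-TZVP//B3LYP-D3(BJ)/def2-SVP in the gas phase was 5.2 kcal/mol too low.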